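Bonds to make and break, read off `COC(=O)c1ccc([C@H:8]([CH3:3])[O:1][C:2](C)=[O:9])cc1>>COC(=O)c1ccc([CH:8]=[CH2:3])cc1.C[C:2](=[O:1])[OH:9]`: H3-O9 forms, H3-C3 breaks, C8-O1 breaks. The step drawn here, read from left to right, is an ester pyrolysis (syn elimination of an acid from a carboxylic or carbonic ester).

The reactant `COC(=O)c1ccc([C@H:8]([CH3:3])[O:1][C:2](C)=[O:9])cc1` is a benzene ring with two groups para to each other. One is a methyl ester, which stays untouched through the step. The other is the part that reacts: C8, a stereocentre as drawn, bears one hydrogen, the benzene ring, the methyl carbon C3 and the oxygen O1. O1 links C8 to the acetyl carbon C2, and C2 carries a methyl group and the carbonyl oxygen O9. C3 bears three hydrogens; the one that moves is called H3. So the atoms in play run as a chain from H3 through C3, C8, O1 and C2 to O9, and the two ends of that chain are the atoms joined by H3-O9. At the saddle point the reacting atoms form a ring of six atoms.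

Three further bonds change order without forming or breaking. C3-C8, a single bond in the reactant, rises to a double bond. O1-C2 rises to a double bond. C2-O9 drops to a single bond.

One product is `[CH2:3]=[CH:8]c1ccc(C(=O)OC)cc1`: its new double bond joins C8, now bearing one hydrogen and the benzene ring, to C3, now a methylene end with two hydrogens. The other is acetic acid, `C[C:2](=[O:1])[OH:9]`: C2 bears its methyl group, O1 as the carbonyl oxygen and O9 as the hydroxyl oxygen, with the former H3 on O9.

The geometries come from B3LYP-D3(BJ)/def2-SVP; the barriers, electronic energies in the gas phase, count from the reactant at its lowest located minimum. From B3LYP-D3(BJ)/def2-SVP to B3LYP-D3(BJ)/def2-TZVP this step's barrier goes from 43.9 kcal/mol to 42.5 kcal/mol: by -1.4 kcal/mol. Its class, 48 steps computed alike, has a median of -0.9 kcal/mol for that change, with eight of ten from -1.6 kcal/mol to +0.1 kcal/mol: this step lies inside that span. Add the class's median to a barrier at B3LYP-D3(BJ)/def2-SVP: in eight of ten or more of these steps the sum lay within 1.0 kcal/mol of the barrier at B3LYP-D3(BJ)/def2-TZVP; on a next step of the class allow for as much. On this step itself 43.9 kcal/mol with the median added gives 43.0 kcal/mol, 0.5 kcal/mol from the 42.5 kcal/mol at B3LYP-D3(BJ)/def2-TZVP: within that allowance. B3LYP-D3(BJ)/def2-TZVP puts this step's barrier too low: on the same geometries ωB97M-V/def2-TZVP gives 50.0 kcal/mol.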